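On seeing the two structures, the forecaster thought that both molecules were rich in electrons. What exactly is on the page? The step as drawn is `C/[N:2]=[N+:6](\C)[N-:7]C.C1C[CH:8]=[CH:5]O1>>C[N:2]1[N:6](C)[N:7](C)[C@H:5]2OCC[C@@H:8]12`. As drawn, from left to right, this step is a 1,3-dipolar cycloaddition of an azimine to an alkene. Partner A is `C/[N:2]=[N+:6](\C)[N-:7]C`, which bears N2, N6 and N7, and partner B is `[CH:8]1=[CH:5]OCC1`, which bears C5 and C8.

Start with what the drawing alone can tell. The three nitrogens form a chain with N6 in the middle, each of them carrying a methyl group. The formal plus charge stands on N6 and the formal minus charge on N7. C5 and C8 share the double bond of the oxygen ring, and the ring oxygen is attached to C5. Two bonds form, N2-C8 and N7-C5, and both C8-C5 and N2-N6 drop to single bonds. The product holds a new five-membered ring of N2, N6, N7, C5 and C8, fused to the oxygen ring. The transition state in question is the exo one, with five reacting atoms in its ring.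

What has to be known next is the cost of getting there. The forecaster reasoned that the frontier orbitals were poorly matched. The filled orbital of partner A would have to engage the empty orbital of partner B, which was expected to lie high. The forecaster argued that this mismatch would raise the barrier. It reasoned that the loss of entropy on joining two molecules would add to the cost. Bending partner A out of its planar form should add to it as well.

And which bond should be the shorter one? The forecaster reasoned that the oxygen would concentrate the empty orbital of partner B on C5. It mistakenly reasoned that the filled orbital of partner A would be largest at the formally anionic N7, though resonance makes N2 and N7 alike and that orbital is about equally large on both. On the forecaster's reasoning, N7-C5 should be the more advanced bond, and N2-C8 should still be rather long. With neither forming bond very short nor very stretched, the transition state should stand midway along the path.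

Each of those claims can now be put to the test. The height comes first, and a height means nothing until its terms are fixed. Unless something else is named, an energy here is a free energy (low modes after Grimme, 1 M) at ωB97M-V/def2-TZVP on geometries from B3LYP-D3(BJ)/def2-SVP in the gas phase and a barrier is counted from the separated molecules. On the geometries optimised at B3LYP-D3(BJ)/def2-SVP, the saddle point's and those of the minima on both sides, the barrier in free energy (low modes after Grimme, 1 M) above the separated molecules in the gas phase comes to 31.0 kcal/mol at B3LYP-D3(BJ)/def2-SVP, 36.5 kcal/mol at M06-2X/def2-TZVP, 33.8 kcal/mol at PBE0-D3(BJ)/def2-TZVP, 36.1 kcal/mol at ωB97X-D/6-311+G(d,p) and 36.5 kcal/mol at ωB97M-V/def2-TZVP. The blind forecast of 27.0 kcal/mol for the barrier in free energy (low modes after Grimme, 1 M) above the separated molecules at ωB97M-V/def2-TZVP//B3LYP-D3(BJ)/def2-SVP in the gas phase was 9.5 kcal/mol too low.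

Does the surrounding medium move that figure? Going from the gas phase to the SMD (solvation model based on density) continuum model of acetonitrile at B3LYP-D3(BJ)/def2-SVP, in electronic energy, moves the barrier, counted from the separated molecules, by 0.3 kcal/mol: the two values count as about the same. Going from the gas phase to the SMD (solvation model based on density) continuum model of toluene at B3LYP-D3(BJ)/def2-SVP, in electronic energy, moves the barrier, counted from the separated molecules, by 0.2 kcal/mol: the two values count as about the same. What lies at the end of the step? The overall balance comes to a -21.8 kcal/mol reaction energy in free energy (low modes after Grimme, 1 M) between the separate, relaxed molecules of the two sides at ωB97M-V/def2-TZVP//B3LYP-D3(BJ)/def2-SVP in the gas phase.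

Now the geometry. Is the saddle point a genuine one, with a motion that belongs to this step? The optimised structure has a single imaginary frequency of 348i cm-1. Of the stretching of the two forming bonds in the imaginary mode, N2-C8 makes up 50%. How long are the new bonds at this point? The calculation has an N2-C8 distance of 2.18 Å at the transition state. The forecast of 2.35 Å for N2-C8 was 0.17 Å too long. The other new bond comes with an N7-C5 distance of 2.15 Å. The forecast of 2.05 Å for N7-C5 was 0.10 Å too short, which counts as a hit. For scale, the closed ring has an N2-C8 distance of 1.47 Å at the product end of the path and an N7-C5 distance of 1.46 Å.

Distances alone leave open how much bonding is present, so a further measure is needed. Charges are IAO charges and bond orders are Wiberg bond orders in the IAO basis, at B3LYP-D3(BJ)/def2-SVP. The saddle point carries an N2-C8 bond order of 0.34 at the transition state and an N7-C5 bond order of 0.33. Around them stand an N2-N6 bond order of 1.29, a C8-C5 bond order of 1.45 and an N6-N7 bond order of 1.26. How much charge has crossed between the molecules by then? Partner A has taken up 0.03 e of charge at the transition state, and partner B has given up 0.03 e of charge at the transition state. What of the course of the bond changes? Along the path the bonds change in one stage, and along the path N2-C8 and N7-C5 change together. One number for this is a synchronicity of 0.99 at the transition state.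

One question remains: where on the path does the saddle point stand? N2-C8 has covered 35% of the way to its product bond order at the transition state, and N7-C5 has covered 34% of the way to its product bond order. On average the two forming bonds stand at 34% of their change in bond order. The blind forecast that the transition state would be central does not hold: the saddle point is early.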